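`CC(=O)/[CH:8]=[N+:4](/C)[O-:3].N#CC[CH:9]=[CH2:1]>>CC(=O)[C@@H:8]1[N:4](C)[O:3][CH2:1][C@@H:9]1CC#N`

`CC(=O)/[CH:8]=[N+:4](/C)[O-:3].CC(=O)O[CH:9]=[CH2:1]>>CC(=O)O[C@@H:9]1[C@H:8](C(C)=O)[N:4](C)[O:3][CH2:1]1`

As drawn, from left to right, either reaction is a 1,3-dipolar cycloaddition of a nitrone to an alkene.

Same in both: the nitrone partner. C8 is double-bonded to N4, N4 also carries a methyl group and O3, the formal positive charge sits on N4 and the formal negative charge on O3, and C8 carries an acetyl group. The other partner is an alkene with a double bond C9-C1, where C1 is a bare methylene end and C9 has one hydrogen and one substituent. Two bonds form in each reaction, C8-C9 and O3-C1. C8-N4 drops to a single bond, and so does C9-C1. No bond breaks as drawn.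

The one change is the substituent on C9. In the cyanomethyl member it is a methylene carrying a cyano group, joined to C9 through carbon. In the acetoxy member it is an acetyl group on an oxygen, and that oxygen is joined to C9. Either way the group stands directly on C9, a reacting atom and one end of the new bond C8-C9.

Each product is an isoxazolidine, a neutral ring of five atoms running N4, O3, C1, C9, C8.

Which barrier is the lower is said only for gaps over 1.0 kcal/mol; no structure is optimised anew for the other kind of energy: geometries and harmonic frequencies are those of B3LYP-D3(BJ)/def2-SVP; the numbers compared are barriers at B3LYP-D3(BJ)/def2-SVP in the gas phase; for either member a barrier is the height above the separated molecules; for the free energies every molecule counts as an ideal gas at 1 atm and 298.15 K; the free energy, unlike the electronic energy, counts that two separate molecules give up free motion to reach one saddle point.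

In electronic energy the barrier is 9.6 kcal/mol for the cyanomethyl member and 8.4 kcal/mol for the acetoxy member, a gap of 1.2 kcal/mol with the acetoxy member as the lower.

In free energy, the cyanomethyl member has a barrier of 24.3 kcal/mol and the acetoxy member one of 23.7 kcal/mol; the gap, 0.6 kcal/mol, is too close to call.

Going from electronic energy to free energy, the barrier of the cyanomethyl member moves by +14.7 kcal/mol, that of the acetoxy member by +15.3 kcal/mol; the acetoxy member's barrier less the cyanomethyl member's makes a gap of -1.2 kcal/mol before the change and of -0.6 kcal/mol after, a move of 0.6 kcal/mol.

For the 161 pairs counted in this class, which 208 reactions make up, a gap moves by 0.5 kcal/mol in the median where a barrier moves by 14.5 kcal/mol (sizes alone), and by 0.8 kcal/mol or less in eight pairs of ten; the order that is called in electronic energy, in 97 pairs, stands in free energy in 80, is turned round in none and is too close to call in 17; this pair is one of those counted.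

When a further pair of the class is taken up, the gap in electronic energy stands for the gap in free energy, give or take 0.8 kcal/mol in eight cases of ten; a barrier by itself moves by 14.5 kcal/mol in the median, at least twice as far as a gap (0.5 kcal/mol); none of these numbers says how accurate the harmonic treatment is.

This pair's own move of the gap, 0.6 kcal/mol, lies within the 0.8 kcal/mol that covers eight cases of ten; and the order that is called in electronic energy cannot be called in free energy.

How often such an estimate holds was counted on some computed cases of the class; for further cases it may hold less often.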